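`F[C:2]([CH:5]=[CH2:8])=[CH2:6].C1CC1[CH:4]=[O:3]`

What happens to the barrier of this ring closure when the group on C2 of the diene is swapped, and which other quantity changes with it?

Start with the drawings, before any energy. Take the fluoro member as the example: `F[C:2]([CH:5]=[CH2:8])=[CH2:6].C1CC1[CH:4]=[O:3]>>F[C:2]1=[CH:5][CH2:8][C@H:4](C2CC2)[O:3][CH2:6]1`. In the diene `[CH2:8]=[CH:5][C:2](=[CH2:6])F`, one double bond joins C2 to the methylene end C6, another joins C5 to the methylene end C8, and a single bond links C2 to C5. The group that varies sits on C2. The aldehyde `[O:3]=[CH:4]C1CC1` has its carbon C4 doubly bonded to O3, and C4 also carries the cyclopropane ring. That aldehyde is the same in all seven members.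

Two new bonds form: C8-C4 and C6-O3. The reacting atoms make a ring of six atoms: C2, C5, C8, C4, O3 and C6. Around that ring, C5-C2 rises to a double bond, while C8-C5, C2-C6 and C4-O3 each drop to a single bond. The product `F[C:2]1=[CH:5][CH2:8][C@H:4](C2CC2)[O:3][CH2:6]1` is a six-membered ring holding one oxygen, and its ring double bond joins C2 to C5.

Where does the varying group stand relative to all this? It stays on C2 from start to finish. C2 is one of the six ring atoms, and neither of the two new bonds ends on it. Its neighbour C6 is the end that bonds to O3. C8, at the other end of the diene, bonds to C4 and stands two bonds from C2.

The seven members fall into groups as drawn. Three put a halogen atom straight onto the diene: fluoro, chloro and bromo. Four attach through carbon: trifluoromethyl, cyano, methyl and formyl. Among those four, the attached carbon of methyl and trifluoromethyl has single bonds alone, and that of cyano and formyl has a multiple bond, to nitrogen in one and to oxygen in the other.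

That leaves several questions open. What is the energy of each ring closure? How high is each barrier? Does one go along with the other? And do the distances of the two new bonds at the transition state change from member to member?

Take the reaction energies of the whole series in one pass, and keep them in view. One convention holds for all that comes: energies are given in electronic energy at ωB97M-V/def2-TZVP//B3LYP-D3(BJ)/def2-SVP in the gas phase, unless something else is named, and a barrier is counted from the separated molecules.

The diene `C=CC(=C)F` gives a reaction energy of -23.0 kcal/mol in electronic energy between the separate, relaxed molecules of the two sides at ωB97M-V/def2-TZVP//B3LYP-D3(BJ)/def2-SVP in the gas phase for the fluoro member. With `C=CC(=C)C(F)(F)F` the calculation has a reaction energy of -26.9 kcal/mol in electronic energy between the separate, relaxed molecules of the two sides at ωB97M-V/def2-TZVP//B3LYP-D3(BJ)/def2-SVP in the gas phase for the trifluoromethyl member. Back among the halogens, `C=CC(=C)Cl` shows a reaction energy of -25.2 kcal/mol in electronic energy between the separate, relaxed molecules of the two sides at ωB97M-V/def2-TZVP//B3LYP-D3(BJ)/def2-SVP in the gas phase for the chloro member. Its partner in that group, `C=CC(=C)Br`, comes with a reaction energy of -25.5 kcal/mol in electronic energy between the separate, relaxed molecules of the two sides at ωB97M-V/def2-TZVP//B3LYP-D3(BJ)/def2-SVP in the gas phase for the bromo member. The diene `C=CC(=C)C#N` carries a reaction energy of -25.9 kcal/mol in electronic energy between the separate, relaxed molecules of the two sides at ωB97M-V/def2-TZVP//B3LYP-D3(BJ)/def2-SVP in the gas phase for the cyano member. The computed result for `C=CC(=C)C` is a reaction energy of -24.7 kcal/mol in electronic energy between the separate, relaxed molecules of the two sides at ωB97M-V/def2-TZVP//B3LYP-D3(BJ)/def2-SVP in the gas phase for the methyl member. The seventh diene, `C=CC(=C)C=O`, has a reaction energy of -28.3 kcal/mol in electronic energy between the separate, relaxed molecules of the two sides at ωB97M-V/def2-TZVP//B3LYP-D3(BJ)/def2-SVP in the gas phase for the formyl member.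

Now hold these seven values against the barriers: how does one move with the other? Across the series the barrier in electronic energy above the separated molecules at ωB97M-V/def2-TZVP//B3LYP-D3(BJ)/def2-SVP in the gas phase goes up as the reaction energy in electronic energy between the separate, relaxed molecules of the two sides at ωB97M-V/def2-TZVP//B3LYP-D3(BJ)/def2-SVP in the gas phase goes up. In numbers, a line through the 7 members gives the barrier in electronic energy above the separated molecules at ωB97M-V/def2-TZVP//B3LYP-D3(BJ)/def2-SVP in the gas phase a slope of 1.7 kcal/mol per kcal/mol against the reaction energy in electronic energy between the separate, relaxed molecules of the two sides at ωB97M-V/def2-TZVP//B3LYP-D3(BJ)/def2-SVP in the gas phase, with r squared 0.95 and a scatter of 0.6 kcal/mol.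

How does such a line fare for a member kept out of it? A line against the reaction energy in electronic energy between the separate, relaxed molecules of the two sides at ωB97M-V/def2-TZVP//B3LYP-D3(BJ)/def2-SVP in the gas phase that was fitted without the formyl member puts the barrier in electronic energy above the separated molecules at ωB97M-V/def2-TZVP//B3LYP-D3(BJ)/def2-SVP in the gas phase of that member at 24.0 kcal/mol, which came out 0.1 kcal/mol too low.

With the line tested, the barriers themselves can stand in the open. The highest barrier in electronic energy above the separated molecules at ωB97M-V/def2-TZVP//B3LYP-D3(BJ)/def2-SVP in the gas phase in the series is 32.4 kcal/mol, for the fluoro member. The diene `C=CC(=C)C(F)(F)F` has a barrier of 26.2 kcal/mol in electronic energy above the separated molecules at ωB97M-V/def2-TZVP//B3LYP-D3(BJ)/def2-SVP in the gas phase for the trifluoromethyl member. Among the remaining halogens, the barrier in electronic energy above the separated molecules at ωB97M-V/def2-TZVP//B3LYP-D3(BJ)/def2-SVP in the gas phase for the chloro member, 29.9 kcal/mol, and that for the bromo member, 29.3 kcal/mol, are about the same. Setting two of the carbon-attached groups side by side, the barrier in electronic energy above the separated molecules at ωB97M-V/def2-TZVP//B3LYP-D3(BJ)/def2-SVP in the gas phase for the cyano member, 26.9 kcal/mol, is lower than that for the methyl member, 30.6 kcal/mol. The lowest barrier in electronic energy above the separated molecules at ωB97M-V/def2-TZVP//B3LYP-D3(BJ)/def2-SVP in the gas phase in the series is 24.1 kcal/mol, for the formyl member. The calculation spans a range of 8.3 kcal/mol between the lowest and the highest value of the barrier in electronic energy above the separated molecules at ωB97M-V/def2-TZVP//B3LYP-D3(BJ)/def2-SVP in the gas phase in the series.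

Does the reaction energy go along with the barrier here?

Among the seven members, in every pair that differs in both, the lower barrier in electronic energy above the separated molecules at ωB97M-V/def2-TZVP//B3LYP-D3(BJ)/def2-SVP in the gas phase goes with the lower reaction energy between the separate, relaxed molecules of the two sides; in three further pairs the barrier differs though the reaction energy does not.

Now the two forming bonds at the transition state. The optimised structures have lengths of 2.02 Å for C8-C4 and 2.01 Å for C6-O3 at the transition state of the fluoro member and lengths of 2.10 Å for C8-C4 and 1.93 Å for C6-O3 at the transition state of the trifluoromethyl member. The saddle points of the remaining halogens carry lengths of 2.05 Å for C8-C4 and 1.97 Å for C6-O3 at the transition state of the chloro member and lengths of 2.06 Å for C8-C4 and 1.97 Å for C6-O3 at the transition state of the bromo member. The calculation completes the set with lengths of 2.13 Å for C8-C4 and 1.90 Å for C6-O3 at the transition state of the cyano member, lengths of 2.05 Å for C8-C4 and 2.02 Å for C6-O3 at the transition state of the methyl member and lengths of 2.13 Å for C8-C4 and 1.89 Å for C6-O3 at the transition state of the formyl member.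

Does the C6-O3 distance go along with the barrier here?

Among the seven members, in every pair that differs in both, the lower barrier in electronic energy above the separated molecules at ωB97M-V/def2-TZVP//B3LYP-D3(BJ)/def2-SVP in the gas phase goes with the shorter C6-O3 distance at the transition state; in two further pairs the barrier differs though that distance does not.

And the C8-C4 distance?

Among the seven members, in every pair that differs in both, the lower barrier in electronic energy above the separated molecules at ωB97M-V/def2-TZVP//B3LYP-D3(BJ)/def2-SVP in the gas phase goes with the longer C8-C4 distance at the transition state; in five further pairs the barrier differs though that distance does not.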